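Which groups sit on or next to the reacting atoms of `[H]/N=[CH:2]\[CH:1]=C.C[NH:6][CH:4]=O>>[H]/N=[CH:2]\[NH:6]C.C=[CH:1][CH:4]=O`? In `[H]/N=[CH:2]\[CH:1]=C`, C2 bears one hydrogen, a double bond to an imine nitrogen that carries a hydrogen of its own, and a single bond to C1. C1 bears one hydrogen and a double bond to a terminal methylene carbon, and with that carbon it makes up a vinyl group on C2. In `C[NH:6][CH:4]=O`, C4 is a formyl carbon, with one hydrogen, a double bond to oxygen and a single bond to N6. N6 bears a methyl group and one hydrogen. Neither molecule contains a ring, and neither carries a formal charge. This step has two bonds that form and two that break. What is called its class here: steps of two public data sets, computed anew, whose bonds form, break and change in order between the same elements and in the same pattern as this one's.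

Which bonds are lost? C2-C1 breaks, and that parts the vinyl group from the imine carbon. N6-C4 breaks, and that parts the methylamino group from the formyl carbon.

Which bonds take their place? C4-C1 forms, joining the vinyl group to the formyl carbon, and N6-C2 forms, joining the methylamino group to the imine carbon. The two groups trade places. At the saddle point, C1, C2, N6 and C4 form a ring of four atoms.

What stays as it was? No hydrogen changes its atom. The double bonds to the imine nitrogen, to the oxygen and to the terminal methylene carbon stand in the products as they stand in the reactants.

What is new in the products? `[H]/N=[CH:2]\[NH:6]C` is a formamidine whose C2 now bears N6. `C=[CH:1][CH:4]=O` is propenal, whose C4 now bears C1.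

Geometries from B3LYP-D3(BJ)/def2-SVP; on them electronic energies in the gas phase, barriers from the separated molecules. This step's barrier is 79.7 kcal/mol at M06-2X/def2-TZVP and 81.4 kcal/mol at ωB97M-V/def2-TZVP: it moves by +1.7 kcal/mol. Over 34 steps of the class, computed alike, that change has a median of +1.3 kcal/mol; its middle eight tenths run from +0.6 kcal/mol to +1.8 kcal/mol: this step lies inside that span. A next step of this class computed alike: its barrier at M06-2X/def2-TZVP plus the class's median, give or take 0.7 kcal/mol, is what to expect at ωB97M-V/def2-TZVP: it held in eight of ten or more of these steps. This step's own sum, 81.0 kcal/mol, misses its barrier at ωB97M-V/def2-TZVP by 0.4 kcal/mol: within the allowance; with nothing added the two barriers lie 1.7 kcal/mol apart; this step is one of the 34 steps counted.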